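`COC(=O)[C:2]#[N+:3][O-:4].COC[CH:5]=[S:6]`

Start with a count, and trust nothing that has gone uncounted. Five atoms make up the ring in which the bonds change: C2, N3 and O4 on one side, C5 and S6 on the other. The reaction as drawn is `COC(=O)[C:2]#[N+:3][O-:4].COC[CH:5]=[S:6]>>COC[C@@H:5]1[O:4][N:3]=[C:2](C(=O)OC)[S:6]1`. The step drawn here, read from left to right, is a 1,3-dipolar cycloaddition of a nitrile oxide to a thiocarbonyl group.

In the nitrile oxide, C2 carries the ester group and is drawn with a triple bond to N3; N3 bears a formal positive charge, and O4, singly bonded to N3, a formal negative one. In the thiocarbonyl group, C5 carries a hydrogen and a methoxymethyl group and is drawn with a double bond to S6. Two bonds form, C2-S6 and O4-C5, and that closes the ring. On the right of the arrow, C2 is doubly bonded to N3, and S6-C5 drops to a single bond. C5 is a stereocentre in the drawn product, with O4, S6, a hydrogen and the methoxymethyl group around it.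

The drawing carries connections alone; distances and energies have to come from the calculation. For all that comes, the level is B3LYP-D3(BJ)/def2-SVP in the gas phase, the energies are given in electronic energy and a barrier is counted from the complex of the two partners, unless something else is named. By bond order is meant the Wiberg bond order in the IAO basis, by charge the IAO charge.

How far is C2 from S6, and O4 from C5, near the start of the stretch in which the bonds change, and what bond orders do they have there? At 4% of the stretch of the path in which the bonds change, the electronic energy at B3LYP-D3(BJ)/def2-SVP in the gas phase is 2.5 kcal/mol above the complex of the two partners, with C2-S6 at 2.76 Å (bond order 0.07), O4-C5 at 2.71 Å (0.06).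

A drawn arrow is silent on the energy maximum. Where on this path does the transition state lie? The transition state comes at 31% of the stretch of the path in which the bonds change. Does that per cent say how far the bonds have changed there? Judged by how far the bond changes have come at the transition state, 22% on average (under 40% early, over 60% late), the transition state is early; the per cent of the stretch says where it lies on the way, which is another measure.

How high does this saddle point stand? The calculation finds a barrier that comes to 5.0 kcal/mol in electronic energy above the complex of the two partners at B3LYP-D3(BJ)/def2-SVP in the gas phase. Beside it stands a barrier that comes to 7.4 kcal/mol in electronic energy above the complex of the two partners at ωB97M-V/def2-TZVP//B3LYP-D3(BJ)/def2-SVP in the gas phase. Along the path the bonds change in one stage.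

How long are C2-S6 and O4-C5 on the other side of the transition state, and what are their bond orders? At 97% of the stretch of the path in which the bonds change, the electronic energy at B3LYP-D3(BJ)/def2-SVP in the gas phase is 32.5 kcal/mol below the complex of the two partners, with C2-S6 at 1.87 Å (bond order 0.97), O4-C5 at 1.55 Å (0.86). The path goes on beyond the point at 97% of that stretch: the energy there is still 5.9 kcal/mol above the minimum at the product end of the path. The calculation gives a reaction energy of -38.4 kcal/mol in electronic energy between the minima at the two ends of the path at B3LYP-D3(BJ)/def2-SVP in the gas phase. With the geometries unchanged, a better level, ωB97M-V/def2-TZVP, gives this step a reaction energy of -46.8 kcal/mol.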